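Trust nothing but the drawing to begin with: `C[CH:4]=[N+:5]=[N-:9].COc1ccc(N=[C:3]=[S:2])cc1>>COc1ccc(/N=[C:3]2\[C@@H:4](C)[N:5]=[N:9][S:2]2)cc1`.

The step drawn here, read from left to right, is a 1,3-dipolar cycloaddition of a diazo compound to an isothiocyanate.

On the left, C4 carries a methyl group and one hydrogen and is joined to N5. N5 stands between C4 and N9, with the formal positive charge on N5 and the formal negative charge on N9. In the other molecule, C3 stands between S2 and a nitrogen that bears a benzene ring, and that ring has a methoxy group para to the nitrogen. S2 has no neighbour but C3.

On the right, both formal charges are gone. C3, C4, N5, N9 and S2 make up a five-membered ring, and the nitrogen with the benzene ring stays outside it, double-bonded to C3. The methyl group remains on C4, which is now a stereocentre. Two new bonds are drawn, C4-C3 and N9-S2. In the same step, C3-S2 drops to a single bond and C4-N5 drops to a single bond. The drawing tells which bonds must change; the rest needs a calculation.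

A sceptic wants the terms stated: here the level is B3LYP-D3(BJ)/def2-SVP in the gas phase, energies are told in electronic energy and a barrier is measured from the complex of the two partners, save where something else is named, and the bond orders are of Wiberg's kind, in the IAO basis.

How far apart do C4 and C3 stand, and N9 and S2, near the start of the stretch? 2% of the way along the stretch of the path in which the bonds change, the electronic energy at B3LYP-D3(BJ)/def2-SVP in the gas phase lies 10.2 kcal/mol above the complex of the two partners; C4-C3 measures 2.53 Å (bond order 0.09), N9-S2 measures 2.95 Å (0.03).

Where does the transition state lie? 33% of the stretch of the path in which the bonds change lies before the transition state.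

How far have C4-C3 and N9-S2 come there by bond order? The two forming bonds have made 35% of their change in bond order at the transition state, on average: by that measure (under 40% early, over 60% late) it is early; where it lies on the way, in per cent of the stretch, is another measure.

How high is that saddle point? The climb comes out as a barrier of 19.7 kcal/mol in electronic energy above the complex of the two partners at B3LYP-D3(BJ)/def2-SVP in the gas phase. The second computed figure is a barrier of 19.7 kcal/mol in electronic energy above the complex of the two partners at ωB97M-V/def2-TZVP//B3LYP-D3(BJ)/def2-SVP in the gas phase.

Do C4-C3 and N9-S2 change together, or one after the other? Along the path N9-S2 lags behind C4-C3.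

Where along the stretch does each of them reach the midpoint of its change? C4-C3 has made half of its change by 32% of the stretch of the path in which the bonds change, and N9-S2 has made half of its change by 58% of that stretch.

Check C4-C3 and N9-S2 once more, past the transition state. 52% of the way along the stretch of the path in which the bonds change, the electronic energy at B3LYP-D3(BJ)/def2-SVP in the gas phase lies 13.7 kcal/mol above the complex of the two partners; C4-C3 measures 1.66 Å (bond order 0.82), N9-S2 measures 2.65 Å (0.40).

From the point at 52% of that stretch the energy has 15.9 kcal/mol yet to fall to the minimum at the product end of the path. The calculation gives a reaction energy of -2.2 kcal/mol in electronic energy between the minima at the two ends of the path at B3LYP-D3(BJ)/def2-SVP in the gas phase. B3LYP-D3(BJ)/def2-SVP puts this step's reaction energy too high: on the same geometries ωB97M-V/def2-TZVP gives -12.3 kcal/mol.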